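`c1ccc([N+:3]([CH-:2][CH:6]=[CH2:4])=[CH2:1])cc1`

Student: What does swapping the ethyl group on N3 for a phenyl group do to this ring closure?

Tutor: Begin with what stays the same. Both reactions start from the same open chain of reacting atoms, running C1, N3, C2, C6, C4, with a positive formal charge drawn on N3 and a negative one on C2. Here is the phenyl member: `c1ccc([N+:3]([CH-:2][CH:6]=[CH2:4])=[CH2:1])cc1>>c1ccc([N:3]2[CH:2]=[CH:6][CH2:4][CH2:1]2)cc1`. And here is the ethyl member: `CC[N+:3]([CH-:2][CH:6]=[CH2:4])=[CH2:1]>>CC[N:3]1[CH:2]=[CH:6][CH2:4][CH2:1]1`. Each product holds a five-membered ring. In both members C1-C4 forms, C2-C6 rises to a double bond, N3-C1 drops to a single bond, and C6-C4 drops to a single bond.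

One thing differs: the group on N3, ethyl in one member and phenyl in the other. That group stands directly on an atom of the reacting chain, and N3-C1 is one of the bonds that change. C1-C4, the new bond, joins the two ends of the chain, and C1 is the atom bonded to N3.

So there are questions to put to the calculation. What does the swap do to the barrier? Where on the path does each transition state stand? How long is the forming bond there? And where does each step end?

Start with the energies. For all of them, the level is ωB97M-V/def2-TZVP//B3LYP-D3(BJ)/def2-SVP in the gas phase and the energies are given in electronic energy, unless something else is named; a barrier is counted from the minimum at the reactant end of the path. On the barrier itself, from the ethyl member to the phenyl member the barrier in electronic energy above the minimum at the reactant end of the path at ωB97M-V/def2-TZVP//B3LYP-D3(BJ)/def2-SVP in the gas phase goes down by 2.0 kcal/mol, from 10.3 kcal/mol to 8.3 kcal/mol.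

Now turn to the two transition states. The bond orders are of Wiberg's kind, in the IAO basis, at B3LYP-D3(BJ)/def2-SVP. As for their place on the path, the transition state is early in both members.

The bond to look at is C1-C4, the one that closes the ring. The calculation has C1-C4 measuring 2.45 Å at the transition state of the ethyl member, and beside it stands C1-C4 measuring 2.48 Å at the transition state of the phenyl member.

Where does each step end? The reaction energy in electronic energy between the minima at the two ends of the path at ωB97M-V/def2-TZVP//B3LYP-D3(BJ)/def2-SVP in the gas phase for the phenyl member, -47.7 kcal/mol, is lower than that for the ethyl member, -41.9 kcal/mol.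

And what do the barriers look like at the level of the geometries? The calculation arrives at an 11.7 kcal/mol barrier in electronic energy above the minimum at the reactant end of the path at B3LYP-D3(BJ)/def2-SVP in the gas phase for the ethyl member. Beside it stands an 8.9 kcal/mol barrier in electronic energy above the minimum at the reactant end of the path at B3LYP-D3(BJ)/def2-SVP in the gas phase for the phenyl member.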